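Describe, bond by bond, what happens in the step `COC[C:7]#[N+:9][CH2-:8].C[C:4](C)=[N:3]CC#N>>COC[C:7]1=[N:9][CH2:8][N:3](CC#N)[C:4]1(C)C` and how high its barrier is.

C7-C4 and C8-N3 are the two bonds that have to form. Nothing has to break outright, but C4-N3 drops to a single bond and C7-N9 drops to a double bond. The step drawn here, read from left to right, is a 1,3-dipolar cycloaddition of a nitrile ylide to an imine. Partner A is `[CH2-:8][N+:9]#[C:7]COC`, which bears C7, C8 and N9, and partner B is `C[C:4](C)=[N:3]CC#N`, which bears N3 and C4.

In partner A, C7 carries the methoxymethyl group, N9 bears the formal positive charge and C8, a methylene end, bears the formal negative charge. In partner B, C4 carries two methyl groups and N3 carries the cyanomethyl group. C7 ends up joined to C4 and C8 to N3, so C7, N9, C8, N3 and C4 make up a ring. The product `COCC1=NCN(CC#N)C1(C)C` holds a five-membered ring. Three questions are open: how long are the new bonds at the transition state, how far have they come, and which partner gives electrons to the other?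

The saddle point shows C7-C4 at 2.16 Å and C8-N3 at 2.46 Å at the transition state, and the ring then has C7-C4 measuring 1.54 Å at the product end of the path and C8-N3 measuring 1.47 Å. How far has each forming bond come? Bond orders are Wiberg bond orders in the IAO basis and charges are IAO charges, at B3LYP-D3(BJ)/def2-SVP. The bond order of C7-C4 at the transition state, 0.35, is larger than that of C8-N3, 0.22, and on average the two forming bonds stand at 29% of their change in bond order at the transition state. The bonds already present carry C4-N3 with a bond order of 1.54 and C8-N9 with a bond order of 1.53. This is an early transition state. Along the path the bonds change in one stage.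

Now the flow of electrons between the partners. The gap from the HOMO of partner A to the LUMO of partner B at B3LYP-D3(BJ)/def2-SVP, 4.9 eV, is smaller than the gap from the HOMO of partner B to the LUMO of partner A at B3LYP-D3(BJ)/def2-SVP, 6.9 eV, and partner A has given up 0.22 e of charge at the transition state.

How high is the climb to this saddle point? The level is ωB97M-V/def2-TZVP//B3LYP-D3(BJ)/def2-SVP in the gas phase, the energies are given in enthalpy and a barrier is counted from the complex of the two partners, unless something else is named. The calculation gives a barrier of 12.0 kcal/mol in enthalpy above the complex of the two partners at ωB97M-V/def2-TZVP//B3LYP-D3(BJ)/def2-SVP in the gas phase. Where does the step end? Its last point comes with a reaction energy that comes to -52.2 kcal/mol in enthalpy between the minima at the two ends of the path at ωB97M-V/def2-TZVP//B3LYP-D3(BJ)/def2-SVP in the gas phase.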